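`C=C/[CH:8]=[N+:7](/C)[CH2-:4].CO[C:5]#[CH:1]>>C=C[C@H:8]1[N:7](C)[CH2:4][C:5](OC)=[CH:1]1`

`C[N+:7](=[CH2:8])[CH2-:4].CO[C:5]#[CH:1]>>CO[C:5]1=[CH:1][CH2:8][N:7](C)[CH2:4]1`

The pair shown is made of two reactions of a single class: from left to right as drawn, a 1,3-dipolar cycloaddition of an azomethine ylide to an alkyne each time.

The vinyl member and the hydrogen member have the same alkyne on the left-hand side: C1 is its terminal carbon, bearing hydrogen, and C5 bears the methoxy group. Beside it stands an azomethine ylide in each member, in which N7 carries a methyl group and the positive formal charge, C4 is a methylene end with the negative formal charge, and C8 is doubly bonded to N7. The right-hand side of each reaction is one molecule, a five-membered ring with the atom sequence N7, C4, C5, C1, C8. Two bonds are new on that side: C8-C1 forms and C4-C5 forms, and these close the ring. C8-N7 drops to a single bond. C1-C5, a triple bond on the left-hand side, is a double bond in the ring, and the formal charges are gone. The one group that is changed sits on C8: a vinyl group in the vinyl member, a hydrogen atom in the hydrogen member. On the left-hand side it is bonded directly to C8, an atom whose bonds change. On the right-hand side it stands on that same atom, now a ring carbon bonded to N7 and C1, and in the vinyl member C8 is a stereocentre.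

Reaction energies are ranked with their signs, the more negative being the lower, and not ranked at 1.0 kcal/mol or less apart; one definition serves both members: right-hand side less left-hand side, taken between the separate, relaxed molecules of the two sides; reactants and products keep the structures optimised at B3LYP-D3(BJ)/def2-SVP, at whichever level their energy is computed; the four reaction energies are electronic energies, computed for the gas phase.

At B3LYP-D3(BJ)/def2-SVP the vinyl member shows a reaction energy of -87.5 kcal/mol, the hydrogen member one of -95.9 kcal/mol: the hydrogen member is lower in reaction energy by 8.4 kcal/mol.

The reaction energies at B3LYP-D3(BJ)/def2-TZVP are -80.6 kcal/mol (the vinyl member) and -88.4 kcal/mol (the hydrogen member); the difference comes to 7.8 kcal/mol, and the lower value belongs to the hydrogen member.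

Run the hydrogen member's reaction forwards and the vinyl member's backwards, on paper: the energy of that exchange is the hydrogen member's reaction energy less the vinyl member's.

The step from B3LYP-D3(BJ)/def2-SVP to B3LYP-D3(BJ)/def2-TZVP changes the reaction energy of the vinyl member by +6.9 kcal/mol and that of the hydrogen member by +7.5 kcal/mol; the difference between the two changes by 0.6 kcal/mol, from -8.4 kcal/mol to -7.8 kcal/mol.

The count for this class covers 545 pairs built from 374 reactions: a pair's difference changes by a median of 0.5 kcal/mol, against 7.3 kcal/mol for a reaction energy alone, both as sizes; in eight pairs out of ten the change is 0.9 kcal/mol or less; of 468 pairs with a lower member at B3LYP-D3(BJ)/def2-SVP, that member is still the lower at B3LYP-D3(BJ)/def2-TZVP in 448, the other one in none, and the call is too close in 20; that count includes this pair.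

Given a further pair from this class, the difference at B3LYP-D3(BJ)/def2-SVP is kept as the estimate at B3LYP-D3(BJ)/def2-TZVP, with 0.9 kcal/mol either way covering eight cases out of ten; in 448 of the 468 ranked pairs the lower member stays the same; single reaction energies are shifted at least twice as much, 7.3 kcal/mol against 0.5 kcal/mol in the median; what is measured is the change of level, not the error of either level.

Carried over unchanged, this pair's difference would be off by 0.6 kcal/mol, within the 0.9 kcal/mol allowed; the hydrogen member stays the lower member, at B3LYP-D3(BJ)/def2-SVP and at B3LYP-D3(BJ)/def2-TZVP.

How often such an estimate holds was counted on some computed cases of the class; for further cases it may hold less often.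

With the geometries unchanged, a better level, ωB97M-V/def2-TZVP, gives reaction energies of -93.3 kcal/mol for the vinyl member and -97.9 kcal/mol for the hydrogen member.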